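`C[C:1]1(C)[O:5][CH:8]=[C:7]1c1cccc(F)c1`

Two methyl groups sit on C1, and a fluorophenyl ring, with its fluorine meta to the point of attachment, sits on C7, in the reaction as drawn: `C[C:1]1(C)[O:5][CH:8]=[C:7]1c1cccc(F)c1>>C[C:1](C)=[C:7](c1cccc(F)c1)[CH:8]=[O:5]`. C8, the ring neighbour of C7, carries one hydrogen and no other group. The starting molecule is a neutral four-membered ring of three carbons and one oxygen, with one carbon-carbon double bond inside the ring. C1 is a saturated carbon with no hydrogen on it, joined to O5 and to C7. O5 is the ring oxygen, singly bonded to C1 and to C8, and C7 and C8 share the double bond. The one bond that breaks is O5-C1, and the ring opens there. C8-C7 drops to a single bond. O5-C8 rises to a double bond, and C8 is now an aldehyde carbon. C7-C1 rises to a double bond, and the product is an open-chain alkene with four carbon groups on its two alkene carbons.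

58 reactions that we have computed ourselves make up a card (a summary in numbers, counted over reactions of one class) of this reaction's class: each is, as drawn, a four-electron ring opening of a 2H-oxete; they all start from 2H-oxete, 3-methyl-2H-oxete, or a 2,2-dimethyl-2H-oxete with a group at position 3. Electronic energies throughout, at ωB97M-V/def2-TZVP//B3LYP-D3(BJ)/def2-SVP in the gas phase; barriers are measured from the minimum at the reactant end of the path. With 27.9 kcal/mol as their median, eight of ten of the card's barriers fall between 25.6 kcal/mol and 30.1 kcal/mol. The card checks itself: one member is left out and estimated by the median of the rest, and so each in turn; the mean miss is 1.4 kcal/mol, and for 76% of the members the estimate comes within two kcal/mol. The estimate for this reaction is 27.9 kcal/mol: the median of the members beside it. This reaction's calculated barrier is 28.0 kcal/mol. The range of eight in ten of the card's barriers has this one inside it. Estimate and calculation lie 0.1 kcal/mol apart, the estimate too low; on the mean the card errs by 1.4 kcal/mol, so this miss is the smaller. At the saddle point, O5-C1 spans 2.06 Å to 2.12 Å over the card's middle eight tenths, is estimated at 2.09 Å and calculated at 2.09 Å.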